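Reaction as drawn: `C[N+:2](=[CH2:7])[CH2-:9].CO/[CH:4]=[CH:3]/C>>CO[C@@H:4]1[CH2:9][N:2](C)[CH2:7][C@H:3]1C`. C4 carries the methoxy group and C3 the methyl group, so each alkene carbon has one substituent and one hydrogen. On the other partner, N2 carries a methyl group and a positive formal charge, C7 is a bare methylene end, and C9 is a bare methylene end with the negative formal charge.

As drawn, from left to right, this step is a 1,3-dipolar cycloaddition of an azomethine ylide to an alkene.

C7-C3 and C9-C4 are the two new bonds, and C3-C4 and C7-N2 each drop to a single bond. The product ring has five atoms: N2, C7, C3, C4 and C9. The transition state is endo, with methyl as the reference group.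

The forecaster reasoned that a dipole bare at both ends would be very reactive. It reasoned that the methoxy and methyl groups would raise the alkene's filled orbital and do little for its empty one. The forecaster expected the dipole's empty orbital and that filled orbital to make a weaker pairing than an electron-poor alkene would offer. It thought the two substituents would also get in the way of the forming bonds. The forecaster expected a real barrier from all this. For the overall energy, the forecaster reasoned that trading the charge-separated dipole and a carbon-carbon double bond for two new sigma bonds should make the step strongly exothermic.

Now the height of the saddle point. Convention for these notes: unless something else is named, barriers are counted from the separated molecules and given in electronic energy, in the gas phase, at ωB97M-V/def2-TZVP//B3LYP-D3(BJ)/def2-SVP. At the bottom of the ladder, the step has a barrier that comes to 4.0 kcal/mol in electronic energy above the separated molecules at ωB97M-V/def2-TZVP//B3LYP-D3(BJ)/def2-SVP in the gas phase. The blind forecast of 11.0 kcal/mol for the barrier in electronic energy above the separated molecules at ωB97M-V/def2-TZVP//B3LYP-D3(BJ)/def2-SVP in the gas phase came out 7.0 kcal/mol too high.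

One rung on, the step has a barrier that comes to 5.5 kcal/mol in electronic energy with zero-point energy above the separated molecules at ωB97M-V/def2-TZVP//B3LYP-D3(BJ)/def2-SVP in the gas phase. The enthalpy of activation is the heat content of the saddle point minus that of the starting point, with zero-point and thermal terms included. The next rung is a barrier that comes to 4.7 kcal/mol in enthalpy above the separated molecules at ωB97M-V/def2-TZVP//B3LYP-D3(BJ)/def2-SVP in the gas phase. Going from electronic energy to enthalpy at B3LYP-D3(BJ)/def2-SVP in the gas phase moves the barrier, counted from the separated molecules, by 0.7 kcal/mol: the two values count as about the same. Then comes a barrier that comes to 17.9 kcal/mol in free energy (harmonic, 1 atm) above the separated molecules at ωB97M-V/def2-TZVP//B3LYP-D3(BJ)/def2-SVP in the gas phase. The treatment of the low modes brings a barrier that comes to 18.3 kcal/mol in free energy (low modes after Grimme, 1 atm) above the separated molecules at ωB97M-V/def2-TZVP//B3LYP-D3(BJ)/def2-SVP in the gas phase. With the standard state switched, the harmonic treatment has a barrier that comes to 16.0 kcal/mol in free energy (harmonic, 1 M) above the separated molecules at ωB97M-V/def2-TZVP//B3LYP-D3(BJ)/def2-SVP in the gas phase. The low-mode version has a barrier that comes to 16.4 kcal/mol in free energy (low modes after Grimme, 1 M) above the separated molecules at ωB97M-V/def2-TZVP//B3LYP-D3(BJ)/def2-SVP in the gas phase.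

All of that counted from one zero. The other zero gives a barrier that comes to 6.7 kcal/mol in electronic energy above the complex of the two partners at ωB97M-V/def2-TZVP//B3LYP-D3(BJ)/def2-SVP in the gas phase. On the free-energy side, that zero gives a barrier that comes to 10.2 kcal/mol in free energy (harmonic, 1 M) above the complex of the two partners at ωB97M-V/def2-TZVP//B3LYP-D3(BJ)/def2-SVP in the gas phase.

Now where the step leads. The path has a reaction energy of -67.8 kcal/mol in electronic energy between the minima at the two ends of the path at ωB97M-V/def2-TZVP//B3LYP-D3(BJ)/def2-SVP in the gas phase. The same path has a reaction energy of -61.3 kcal/mol in electronic energy between the minima at the two ends of the path at B3LYP-D3(BJ)/def2-SVP in the gas phase. The two sides have a reaction energy of -70.5 kcal/mol in electronic energy between the separate, relaxed molecules of the two sides at ωB97M-V/def2-TZVP//B3LYP-D3(BJ)/def2-SVP in the gas phase. The blind forecast of -55.0 kcal/mol for the reaction energy in electronic energy between the separate, relaxed molecules of the two sides at ωB97M-V/def2-TZVP//B3LYP-D3(BJ)/def2-SVP in the gas phase came out 15.5 kcal/mol too high.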